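Groups, straight off the drawing: `Cl[C:5]1=[CH:8]C[CH:7]=[CH:6]1.C/[N:3]=[CH:2]/C1CCC1>>C[N:3]1[C@H:7]2C[C@H:8]([C:5](Cl)=[CH:6]2)[C@H:2]1C1CCC1`. In the five-membered ring of `Cl[C:5]1=[CH:8]C[CH:7]=[CH:6]1`, chlorine sits on C5, C5 is bonded to C8 and C6, and a methylene carbon links C8 to C7. In `C/[N:3]=[CH:2]/C1CCC1`, a methyl group sits on N3 and a cyclobutyl group sits on C2. Two bonds form, C8-C2 and C7-N3, and they give `C[N:3]1[C@@H:7]2[CH:6]=[C:5](Cl)[C@@H:8](C2)[C@H:2]1C1CCC1`. C8-C5 and C6-C7 drop to single bonds, C2-N3 drops to a single bond, and C5-C6 rises to a double bond. As drawn, from left to right, this step is a hetero-Diels-Alder reaction of a diene with a heterodienophile. At the saddle point the reacting atoms form a ring of six atoms, and this path is exo, with cyclobutyl as the reference group.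

What do I write down as the barrier of this one saddle point? Which kind of energy do I quote, and counted from where? I'll take those questions in turn, so that these notes still make sense later.

Convention for these notes: unless something else is named, an energy here is an electronic energy at ωB97M-V/def2-TZVP on geometries from B3LYP-D3(BJ)/def2-SVP in the gas phase and a barrier is counted from the separated molecules. The bare electronic number is the base, and the calculation finds a barrier that comes to 22.3 kcal/mol above the separated molecules, in electronic energy at ωB97M-V/def2-TZVP//B3LYP-D3(BJ)/def2-SVP in the gas phase.

Where does the number go once vibrations enter? With zero-point energy included, the step has a barrier that comes to 24.4 kcal/mol above the separated molecules, in electronic energy with zero-point energy at ωB97M-V/def2-TZVP//B3LYP-D3(BJ)/def2-SVP in the gas phase. Enthalpy is the next kind. The enthalpy of activation is the enthalpy gap between the saddle point and the starting molecules, with zero-point and thermal terms included. The computed step has a barrier that comes to 23.5 kcal/mol above the separated molecules, in enthalpy at ωB97M-V/def2-TZVP//B3LYP-D3(BJ)/def2-SVP in the gas phase.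

Free energy comes next, and the step has a barrier that comes to 38.3 kcal/mol above the separated molecules, in free energy (harmonic, 1 atm) at ωB97M-V/def2-TZVP//B3LYP-D3(BJ)/def2-SVP in the gas phase. The treatment of low modes is the next setting to change, and that version is a barrier that comes to 38.8 kcal/mol above the separated molecules, in free energy (low modes after Grimme, 1 atm) at ωB97M-V/def2-TZVP//B3LYP-D3(BJ)/def2-SVP in the gas phase. Then comes the standard state. With harmonic modes, the step has a barrier that comes to 36.4 kcal/mol above the separated molecules, in free energy (harmonic, 1 M) at ωB97M-V/def2-TZVP//B3LYP-D3(BJ)/def2-SVP in the gas phase. With the low-mode treatment, it has a barrier that comes to 36.9 kcal/mol above the separated molecules, in free energy (low modes after Grimme, 1 M) at ωB97M-V/def2-TZVP//B3LYP-D3(BJ)/def2-SVP in the gas phase.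

Every barrier so far counts from the separated molecules. The complex that the two molecules form is the other starting point. Back in the bare kind of energy, the calculation has a barrier that comes to 27.3 kcal/mol above the complex of the two partners, in electronic energy at ωB97M-V/def2-TZVP//B3LYP-D3(BJ)/def2-SVP in the gas phase. The free-energy entry for that zero is a barrier that comes to 32.3 kcal/mol above the complex of the two partners, in free energy (harmonic, 1 M) at ωB97M-V/def2-TZVP//B3LYP-D3(BJ)/def2-SVP in the gas phase.

How far apart do the two zeros lie? Counted from the complex of the two partners the barrier in electronic energy at B3LYP-D3(BJ)/def2-SVP in the gas phase is 7.1 kcal/mol higher than counted from the separated molecules. The depth of the complex is no sharp number here: in a double-zeta basis close partners borrow each other's basis functions, and that lowers both the complex and the transition state by a few kcal/mol against the separated molecules.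

Where does the step lead? The step has a reaction energy of -10.6 kcal/mol between the minima at the two ends of the path, in electronic energy at B3LYP-D3(BJ)/def2-SVP in the gas phase. The step also has a reaction energy of -14.4 kcal/mol between the minima at the two ends of the path, in electronic energy at ωB97M-V/def2-TZVP//B3LYP-D3(BJ)/def2-SVP in the gas phase.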